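Start with what the drawing puts on and next to the reacting atoms: `F[C:5]([CH:3]=[CH2:8])=[CH2:1].CNC(=O)[CH:9]=[CH2:4]>>CNC(=O)[C@@H:9]1[CH2:8][CH:3]=[C:5](F)[CH2:1][CH2:4]1`. As drawn, from left to right, this step is a Diels-Alder reaction. What do you see in the left-hand molecule? It is a chain of four carbons with two double bonds, C5-C1 and C8-C3, joined through the single bond C3-C5. Fluorine sits on C5, one of the two inner carbons. The other inner carbon, C3, bears a hydrogen, and the chain ends, C1 and C8, are both methylene ends. And the second molecule? It has one carbon-carbon double bond, C9-C4. C4 is a methylene end, while C9 bears a hydrogen and the methylcarbamoyl group, attached through its carbonyl carbon. Which atoms join? Two bonds form between the molecules: C8-C9 and C1-C4. Within the chain, C5-C1 and C8-C3 each drop to a single bond, and C3-C5 rises to a double bond. C9-C4 drops to a single bond as well. What is new in the product? You now have a six-membered carbon ring with its double bond at C3-C5. Fluorine is on C5 of that double bond, and C9, bearing the methylcarbamoyl group, is a stereocentre. In this class two molecules meet at the saddle point; level, geometries and harmonic frequencies: B3LYP-D3(BJ)/def2-SVP; ideal gases, 298.15 K, 1 atm each; barriers count from the separated molecules. This step's numbers are for its endo transition state, which lies above the exo one. From electronic to Gibbs free energy a barrier adds three changes: zero-point energy, thermal enthalpy, and entropy times minus the temperature. A correction of +14.8 kcal/mol leads from this step's barrier of 12.2 kcal/mol in electronic energy to 27.0 kcal/mol in free energy. +14.0 kcal/mol is the entropy term by itself: where two molecules moved and turned freely, one unit does so at the saddle point, and the rest has become vibration. Four in five of 3,917 counted steps of the class show a correction from +14.2 kcal/mol to +15.8 kcal/mol, median +15.0 kcal/mol; this step's correction lies inside that range. With 15.0 kcal/mol added, the electronic barrier met the barrier in free energy within 0.8 kcal/mol in at least four of five counted steps; the same serves for a further step of the class. Here: 12.2 kcal/mol plus 15.0 kcal/mol makes 27.2 kcal/mol, against 27.0 kcal/mol computed: 0.2 kcal/mol apart, inside the margin.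

How often such an estimate holds was counted on some computed cases of the class; for further cases it may hold less often.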